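Which bonds have to be made, and which have to give way, in `O=[C:7]=[C:1](Cl)Cl.CC[C:6]#[C:2][Si](C)(C)C>>CC[C:6]1=[C:2]([Si](C)(C)C)[C:1](Cl)(Cl)[C:7]1=O`? The step drawn here, read from left to right, is a [2+2] cycloaddition of a ketene with an alkyne to a cyclobutenone. Two bonds form, C1-C2 and C7-C6. No bond breaks outright: C1-C7 drops to a single bond, and C6-C2 drops to a double bond. What do you have on the left? One molecule is `O=[C:7]=[C:1](Cl)Cl`, the ketene, with two adjacent double bonds running from the oxygen through C7 to C1. C1 carries two chlorine atoms, and C7 carries nothing but the oxygen and C1. The other molecule is `CC[C:6]#[C:2][Si](C)(C)C`, the alkyne, with a triple bond between C6 and C2. C6 carries an ethyl group, and C2 carries a trimethylsilyl group, bonded through its silicon atom. Can you find a hydrogen on any of the four reacting atoms? You cannot: their neighbours are carbon, oxygen, chlorine and silicon. And on the right? There stands one molecule, `CC[C:6]1=[C:2]([Si](C)(C)C)[C:1](Cl)(Cl)[C:7]1=O`, the cyclobutenone, which holds every atom of both partners. Its ring has four carbon atoms. Inside that ring, one carbon is a ketone carbon, and one pair of neighbours shares a double bond. The two levels differ in how the energy is computed, not in the structures: the geometries are those of B3LYP-D3(BJ)/def2-SVP; the energies are electronic, in the gas phase; each reaction energy is taken between the separate, relaxed molecules of the two sides. At B3LYP-D3(BJ)/def2-SVP this step's reaction energy is -55.1 kcal/mol; at B3LYP-D3(BJ)/def2-TZVP it is -46.4 kcal/mol: the reaction energy shifts by +8.7 kcal/mol. Among the 108 steps counted for this class, the median shift is +7.3 kcal/mol, with eight of ten between +6.0 kcal/mol and +9.0 kcal/mol; this step is among those counted and lies inside that span. On a further step of the class, its reaction energy at B3LYP-D3(BJ)/def2-SVP plus 7.3 kcal/mol stands for the one at B3LYP-D3(BJ)/def2-TZVP, allowing 1.7 kcal/mol, as far as that span reaches from the median; that margin is on the change of level alone. Worked on this step, -55.1 kcal/mol plus 7.3 kcal/mol makes -47.8 kcal/mol; the value computed at B3LYP-D3(BJ)/def2-TZVP is -46.4 kcal/mol; the two values lie 1.4 kcal/mol apart, inside the margin; without the median shift the two values lie 8.7 kcal/mol apart.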